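`[CH:2]#[N+:5][CH2-:9].COC(=O)CC[C:8]#[CH:3]>>COC(=O)CC[C:8]1=[CH:3][CH2:9][N:5]=[CH:2]1`

`[CH:2]#[N+:5][CH2-:9].FC[C:8]#[CH:3]>>FC[C:8]1=[CH:3][CH2:9][N:5]=[CH:2]1`

Read from left to right, both reactions drawn here are of one class: each is a 1,3-dipolar cycloaddition of a nitrile ylide to an alkyne.

One change separates the two: on the methylene carbon attached to C8, the (methoxycarbonyl)methyl member carries a (methoxycarbonyl)methyl group, which ends in a methyl ester, and the fluoro member carries a fluorine atom. The nitrile ylide is the same molecule in both. C2 bears one hydrogen and is triply bonded to N5, which has the formal positive charge; N5 is singly bonded to C9, a methylene carbon with the formal negative charge. The other partner is a terminal alkyne each time: C3 bears the hydrogen, C8 the side chain. Two bonds form, C2-C8 and C9-C3, and nothing is drawn as breaking. C8-C3 goes from a triple bond to a double bond, and the triple bond between C2 and N5 is drawn as a double bond in the product. C8 takes on the new bond to C2, the methylene carbon is its neighbour, and the changed group hangs on that methylene: it stands on no reacting atom. Each product is a five-membered ring running C2, C8, C3, C9, N5, with C9 still a methylene and the member's side chain on C8.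

Both members' barriers are counted from the separated molecules; no lower barrier is named where the two lie within 1.0 kcal/mol; every barrier below is an electronic energy at B3LYP-D3(BJ)/def2-SVP; no structure is optimised anew in the solvent model: the geometries are the gas-phase ones.

In the gas phase one finds a barrier of 6.3 kcal/mol for the (methoxycarbonyl)methyl member and of 3.2 kcal/mol for the fluoro member; the fluoro member's is the lower by 3.1 kcal/mol.

For the (methoxycarbonyl)methyl member the barrier in a conductor-like polarizable continuum model of acetonitrile is 8.9 kcal/mol, for the fluoro member it is 4.8 kcal/mol: the fluoro member has the lower barrier, by 4.1 kcal/mol.

From the gas phase to the conductor-like model of acetonitrile the (methoxycarbonyl)methyl member's barrier moves by +2.6 kcal/mol and the fluoro member's by +1.6 kcal/mol; taken as the fluoro member's barrier less the (methoxycarbonyl)methyl member's, the gap is -3.1 kcal/mol in the gas phase and -4.1 kcal/mol in the conductor-like model of acetonitrile, a move of 1.0 kcal/mol.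

With 164 pairs of 191 reactions of this class counted, by size, the median move is 1.8 kcal/mol for a barrier and 0.5 kcal/mol for a gap, and eight gaps of ten move by 0.9 kcal/mol or less; 113 of the pairs have a gap that is called in the gas phase: in the conductor-like model of acetonitrile the order is kept in 104 of these, turned round in none and too close to call in 9; this pair is among those counted.

Should a further pair of this class come up, the gap in the gas phase carries over to the conductor-like model of acetonitrile as it is, within 0.9 kcal/mol in eight cases of ten; a barrier by itself moves by 1.8 kcal/mol in the median, at least twice as far as a gap (0.5 kcal/mol); the 0.9 kcal/mol comes from the spread of the gaps' moves and says nothing of the error of the continuum model.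

This pair's own move of the gap, 1.0 kcal/mol, lies beyond the 0.9 kcal/mol that covers eight cases of ten; the fluoro member has the lower barrier in the gas phase and in the conductor-like model of acetonitrile alike: the order holds.

How often such an estimate holds was counted on some computed cases of the class; for further cases it may hold less often.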